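Which bonds have to be made and broken in `C[C@@]1(C=O)C[C@@H:1]2[CH:4]=[N:2][C@@:9]1(C)[N:8]=[N:6]2>>C[C@@]1(C=O)C[CH:1]=[CH:4][N:2]=[C:9]1C.[N:6]#[N:8]`, what barrier does the calculation give for this step, and what is to be allowed for on a next step of its class?

C9-N8 and N6-C1 have to break, and no two atoms that are unconnected in the reactant become bonded. As drawn, from left to right, this step is a retro-Diels-Alder loss of dinitrogen from the bicyclic adduct of an azine and an alkene.

The reactant `C[C@@:9]12[N:2]=[CH:4][C@@H:1](C[C@@]1(C)C=O)[N:6]=[N:8]2` has bridgeheads C1 and C9, joined by three bridges of two atoms each: N6 and N8, double-bonded to each other; C4 and N2, also double-bonded to each other; and a methylene group attached to a quaternary carbon. C9 bears a methyl group and is bonded to N2, N8 and the quaternary carbon, which carries a second methyl group and a formyl group. C1 bears one hydrogen and is bonded to N6, C4 and the methylene carbon. C4 bears one hydrogen. N8-N6 becomes the triple bond of the separate molecule `N#N`. The other product is `C[C:9]1=[N:2][CH:4]=[CH:1]C[C@@]1(C)C=O`, a six-membered ring. In it, C9-N2 rises to a double bond, C1-C4 rises to a double bond and C4-N2 drops to a single bond.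

Both barriers are electronic energies in the gas phase, counted from the reactant at its lowest located minimum, on geometries from B3LYP-D3(BJ)/def2-SVP. +0.3 kcal/mol: by so much this step's barrier moves from B3LYP/def2-SVP, 6.6 kcal/mol, to B3LYP-D3(BJ)/def2-SVP, 6.9 kcal/mol. The 376 steps of its class computed alike show +0.3 kcal/mol in the median for that change, eight of ten between +0.1 kcal/mol and +0.6 kcal/mol: this step lies inside that span. A small median move, +0.3 kcal/mol: the allowance is what to mind; the barrier at B3LYP-D3(BJ)/def2-SVP of a next step computed alike is estimated by its barrier at B3LYP/def2-SVP with the class's median added, give or take 0.3 kcal/mol: eight of ten or more of the counted steps lay inside. This step's own barriers, 6.6 kcal/mol at B3LYP/def2-SVP and 6.9 kcal/mol at B3LYP-D3(BJ)/def2-SVP, differ by 0.3 kcal/mol; adding the median gives 6.9 kcal/mol and leaves 0.0 kcal/mol: within the allowance. This step belongs to the 376 steps counted.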